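Groups on the reacting atoms, straight from the drawing: `C[C:4]#[N+:3][CH2-:2].COc1ccccc1[C:7]#[C:8]C>>COc1ccccc1[C:7]1=[C:8](C)[CH2:2][N:3]=[C:4]1C`. As drawn, from left to right, this step is a 1,3-dipolar cycloaddition of a nitrile ylide to an alkyne. The ylide, `[CH2-:2][N+:3]#[C:4]C`, has N3 in the middle of its reacting unit, with C2 and C4 as the two ends. C2 is a methylene end and carries the formal negative charge. N3 carries the formal positive charge. C4 bears a methyl group and is joined to N3 by a triple bond. The alkyne, `C[C:8]#[C:7]c1ccccc1OC`, has its triple bond between C7 and C8, and both of these carbons carry a carbon substituent, with hydrogen on neither. C7 bears an ortho-methoxyphenyl group, its methoxy group sitting on the ring carbon next to the one bonded to C7. C8 bears a methyl group.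

Two bonds form, C4-C7 and C2-C8. This pairing joins the methyl-bearing end of the ylide to the aryl-bearing alkyne carbon, and the methylene end to the methyl-bearing alkyne carbon. The product, `COc1ccccc1[C:7]1=[C:8](C)[CH2:2][N:3]=[C:4]1C`, has a new five-membered ring made of C2, N3, C4, C7 and C8, and the formal charges of the ylide are gone. In that ring, C7 bears the aryl group and C8 the methyl group, and C7-C8 is drawn as a double bond. C4 bears its methyl group and has a double bond to N3, and C2 is a methylene between N3 and C8.

Both barriers count from the separated molecules, at B3LYP-D3(BJ)/def2-SVP, with geometries and harmonic frequencies of that level, as ideal gases at 298.15 K and 1 atm each; in this class two molecules meet at the saddle point. From electronic to Gibbs free energy a barrier adds three changes: zero-point energy, thermal enthalpy, and entropy times minus the temperature. The electronic barrier of this step, 5.9 kcal/mol, becomes 19.0 kcal/mol in free energy: the correction amounts to +13.1 kcal/mol. The entropy term alone comes to +12.7 kcal/mol: at the saddle point two molecules move as one unit, and free motion has turned into vibration. 167 steps counted for the class: a median correction of +12.6 kcal/mol, four in five between +11.6 kcal/mol and +13.7 kcal/mol; this step's correction lies inside that range. The rule to carry over: electronic barrier plus 12.6 kcal/mol gives the barrier in free energy, within 1.1 kcal/mol for at least four in five counted steps. Checked on this step itself: 18.5 kcal/mol from the rule, 19.0 kcal/mol from the calculation, a distance of 0.5 kcal/mol, inside the margin.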